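What sits at the reacting atoms of `C[CH:4](N[CH:9]=[O:5])[CH:2]=O>>C[CH:4]1N[CH:9]1[O:5][CH:2]=O`? C4 carries a methyl group, a hydrogen, a nitrogen and the aldehyde carbon C2; C9 is the carbon of a formamide group on that same nitrogen, and it bears a hydrogen and the carbonyl oxygen O5. This step is classed by the bonds that change in it: a carbon-carbon bond forms, a carbon-oxygen bond forms, a carbon-carbon bond breaks and a carbon-oxygen double bond becomes a single bond; the other members are steps that start from one molecule, taken from two public data sets and computed anew, that share this pattern. For the class it counts which bonds change and which of them share an atom, nothing else in the molecule; no member has more than 10 non-hydrogen atoms.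

How are these atoms linked in the reactant? The nitrogen bears a hydrogen and joins C4 to C9. C2 bears a hydrogen and its own carbonyl oxygen. A chain runs from C2 through C4, the nitrogen and C9 to O5.

Which bonds change, and between which atoms? C4-C2 breaks, C9-C4 forms and C2-O5 forms, while C9-O5 drops to a single bond. At the saddle point C4, C2, O5 and C9 form a ring of four atoms.

What is new in the product? `C[CH:4]1N[CH:9]1[O:5][CH:2]=O` holds a three-membered ring of two carbons and a nitrogen, an aziridine. C4 now bears C9 in place of C2. C9 bears a hydrogen and O5, and C2 is the carbon of a formate ester on O5.

Both barriers are electronic energies in the gas phase, counted from the minimum at the reactant end of the path, on geometries from B3LYP-D3(BJ)/def2-SVP. The barrier of this step: 85.5 kcal/mol at M06-2X/def2-TZVP; 87.0 kcal/mol at ωB97M-V/def2-TZVP; the move, +1.5 kcal/mol. Over 119 steps of the class, computed alike, that change has a median of +0.6 kcal/mol; its middle eight tenths run from -1.3 kcal/mol to +2.0 kcal/mol: this step lies inside that span. Here the allowance outweighs the class's median move, +0.6 kcal/mol; take the barrier at M06-2X/def2-TZVP of a next step computed alike and add the median of its class; the barrier at ωB97M-V/def2-TZVP should lie within 1.9 kcal/mol of that: of the steps counted, eight of ten or more bear that out. This step's own barriers, 85.5 kcal/mol at M06-2X/def2-TZVP and 87.0 kcal/mol at ωB97M-V/def2-TZVP, differ by 1.5 kcal/mol; adding the median gives 86.1 kcal/mol and leaves 0.9 kcal/mol: within the allowance. This step is one of the 119 steps counted.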